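`CC(=O)OC[C:2]1=[CH:1][C@H:7](C)[S:3](=O)(=O)[CH2:8]1>>CC(=O)OC[C:2](/[CH:1]=[CH:7]/C)=[CH2:8].O=[S:3]=O`

`C[C@@H:7]1[CH:1]=[C:2](c2ccccn2)[CH2:8][S:3]1(=O)=O>>C/[CH:7]=[CH:1]/[C:2](c1ccccn1)=[CH2:8].O=[S:3]=O`

Taken from left to right as drawn, the one reaction is a cheletropic loss of sulfur dioxide from a 3-sulfolene to a diene and so is the other.

One swap separates the two: the acetoxymethyl member has an acetoxymethyl group where the 2-pyridyl member has a 2-pyridyl ring. Left-hand side of each: one molecule, a five-membered ring of four carbons and one sulfur, with two oxygens on the sulfur and a methyl on one ring carbon. Right-hand side of each: two molecules, sulfur dioxide and an open-chain diene.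

Bond changes, told once for both members. C7-S3 and C8-S3 are gone, and the sulfur leaves the carbon skeleton with its two oxygens. C7-C1 rises to a double bond. C2-C8 rises to a double bond. C1-C2 drops to a single bond. The diene chain runs C8, C2, C1, C7.

The varied group stands on C2 on both sides, directly on an atom whose bonds change. On the left, C2 is a ring carbon, double-bonded to C1 and single-bonded to C8. On the right, C2 is an inner diene carbon, double-bonded to C8 and single-bonded to C1. The acetoxymethyl group is attached through its methylene carbon, with the ester oxygen one atom further off. The 2-pyridyl group is attached through the ring carbon next to its nitrogen.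

Lower means more negative or less positive, and a lower member is named only where the two differ by more than 1.0 kcal/mol; only the level changes; the reaction energies stay electronic and in the gas phase; the structures of reactants and products were optimised once, at B3LYP-D3(BJ)/def2-SVP, and both levels use them; both reaction energies are defined alike: the difference between the separate, relaxed molecules of the two sides, with the left-hand side subtracted.

At M06-2X/def2-TZVP, 16.9 kcal/mol is computed as the reaction energy of the acetoxymethyl member, 20.3 kcal/mol as that of the 2-pyridyl member; the difference comes to 3.4 kcal/mol, and the lower value belongs to the acetoxymethyl member.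

At ωB97M-V/def2-TZVP the reaction energy of the acetoxymethyl member is 17.7 kcal/mol and that of the 2-pyridyl member 20.8 kcal/mol; the two differ by 3.1 kcal/mol, with the acetoxymethyl member the lower.

The difference, the 2-pyridyl member's reaction energy less the acetoxymethyl member's, is what a formal exchange would cost or give: the 2-pyridyl member's reaction forwards together with the acetoxymethyl member's backwards.

The step from M06-2X/def2-TZVP to ωB97M-V/def2-TZVP changes the reaction energy of the acetoxymethyl member by +0.8 kcal/mol and that of the 2-pyridyl member by +0.5 kcal/mol; the difference between the two changes by 0.3 kcal/mol, from +3.4 kcal/mol to +3.1 kcal/mol.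

The count for this class covers 397 pairs built from 293 reactions: signs aside, the median is 0.9 kcal/mol for a reaction energy's shift and 0.2 kcal/mol for a difference's change, and 0.5 kcal/mol bounds the change in eight pairs out of ten; ranking is possible at M06-2X/def2-TZVP for 300 pairs: at ωB97M-V/def2-TZVP the ranking comes out the same in 285, opposite in none, too close to call in 15; that count includes this pair.

Given a further pair from this class, take the difference at ωB97M-V/def2-TZVP to be its value at M06-2X/def2-TZVP: within 0.5 kcal/mol of that value eight times out of ten; of the 300 ranked pairs the ranking survives in 285; the 0.2 kcal/mol of a difference compares with 0.9 kcal/mol for a reaction energy on its own: at least double; the accuracy of either level is not what these counts test.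

This pair's own difference changes by 0.3 kcal/mol between the two settings, within the rule's 0.5 kcal/mol; the ranking is the same both times: the acetoxymethyl member lies lower at M06-2X/def2-TZVP and at ωB97M-V/def2-TZVP.

How often such an estimate holds was counted on some computed cases of the class; for further cases it may hold less often.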